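The reactant `N#Cc1cccc(-c2ccc[c:6](-[c:3]3[n:5][o:1][c:7](=O)[o:8]3)c2)c1` carries a five-membered ring built from C3, N5, O1, C7 and O8. C3 bears the aryl carbon C6 of a biaryl unit, and the outer ring of that unit holds a cyano group. N5 links C3 to O1, O8 links C3 to C7, and C7 also bears an exocyclic carbonyl oxygen. The step as drawn is `N#Cc1cccc(-c2ccc[c:6](-[c:3]3[n:5][o:1][c:7](=O)[o:8]3)c2)c1>>N#Cc1cccc(-c2ccc[c:6]([N:5]=[C:3]=[O:8])c2)c1.O=[C:7]=[O:1]`. As drawn, from left to right, this step is a loss of carbon dioxide from a dioxazolone to an isocyanate (the Lossen type). Comparing the two sides, C6-N5 forms, while C6-C3, N5-O1 and C7-O8 break. C3-O8 rises to a double bond, and so does O1-C7. N5, C3 and O8 thus make up the isocyanate on C6, and C7 leaves with O1 and its carbonyl oxygen as carbon dioxide.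

The forecaster reasoned that the single bond N5-O1 between two electronegative atoms was the weakest in the reactant. It expected this bond to stretch first. It expected electron deficiency to build on N5 as O1 departed. C6-C3 should give way only once the aryl group had begun to bridge toward N5. The forecaster judged that a large driving force and simple stretching at the outset would put the transition state neither very early nor very late. The forecaster concluded that the path would run in two stages. The forecaster reasoned that carbon dioxide loss from such a ring should need heating, and it guessed a barrier to match.

What follows is electronic energy at B3LYP-D3(BJ)/def2-SVP in the gas phase wherever nothing else is named, with each barrier counted from the minimum at the reactant end of the path. Charges are IAO charges and bond orders are Wiberg bond orders in the IAO basis. Around C6, N5, O1 and O8, 2% into the stretch of the path in which the bonds change, the electronic energy at B3LYP-D3(BJ)/def2-SVP in the gas phase stands at 11.9 kcal/mol above the minimum at the reactant end of the path; C6-N5 is 2.40 Å long (bond order 0.01), C6-C3 is 1.50 Å long (0.99), N5-O1 is 1.46 Å long (0.95), C7-O8 is 1.52 Å long (0.83).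

Do the bonds change together or one after the other? Along the path C6-N5 lags behind N5-O1, and along the path C7-O8 changes before C6-N5. On the breaking bonds, N5-O1 reaches half of its change at 29% of the stretch of the path in which the bonds change, and C6-C3 reaches half of its change at 60% of that stretch. On sequence, the blind forecast that N5-O1 would change before C6-C3 along the path holds: along the path N5-O1 changes before C6-C3. The forecast that the path would run in two stages does not hold: the path has a single stage.

Where on the path does the transition state lie? The transition state comes at 36% of the stretch of the path in which the bonds change. The blind forecast that the transition state would be central holds: judged by how far the bond changes have come, the transition state is central.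

How high is the barrier? The calculation finds a barrier in electronic energy above the minimum at the reactant end of the path at B3LYP-D3(BJ)/def2-SVP in the gas phase that comes to 42.3 kcal/mol. Beside it stands a barrier in electronic energy above the minimum at the reactant end of the path at ωB97M-V/def2-TZVP//B3LYP-D3(BJ)/def2-SVP in the gas phase that comes to 45.0 kcal/mol. The blind forecast of 34.0 kcal/mol for the barrier in electronic energy above the minimum at the reactant end of the path at B3LYP-D3(BJ)/def2-SVP in the gas phase lies 8.3 kcal/mol under the calculated value.

Around N5 at the saddle point, 36% into the stretch of the path in which the bonds change, the electronic energy at B3LYP-D3(BJ)/def2-SVP in the gas phase stands at 42.3 kcal/mol above the minimum at the reactant end of the path; C6-N5 is 2.15 Å long (bond order 0.17), C6-C3 is 1.53 Å long (0.85), N5-O1 is 1.93 Å long (0.35), C7-O8 is 2.14 Å long (0.20). The forecast that N5-O1 would be the first bond to lengthen does not hold: C7-O8 is further broken, both here and early on the path. The point at 36% of that stretch is not the path's end: its energy stands 88.4 kcal/mol above the minimum at the product end of the path. The calculation gives a reaction energy in electronic energy between the minima at the two ends of the path at B3LYP-D3(BJ)/def2-SVP in the gas phase that comes to -46.1 kcal/mol.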